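The problem as set: for `OC[C@@H:8]1[O:2]CC[CH2:9]1>>OC[C-:8]=[O+:2]CC[CH3:9]`, treated at B3LYP-D3(BJ)/def2-SVP in the gas phase, what is the barrier as electronic energy, counted from the minimum at the reactant end of the path? And what are the lengths of C9-H8, C8-H8 and C8-C9 at the transition state?

The drawn structures settle the bookkeeping. In `OC[C@H:8]1[CH2:9]CC[O:2]1` the ring carbon C8 bears H8, the hydroxymethyl group, the ring oxygen O2 and the methylene carbon C9. C8-H8 breaks, C8-C9 breaks and C9-H8 forms, so the ring opens to `[CH3:9]CC[O+:2]=[C-:8]CO`, in which C9 ends a propyl chain and C8 keeps two substituents. The three reacting atoms form a three-membered ring at the saddle point.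

The forecaster read the step as the reverse of a carbene insertion and expected such an extrusion to be very costly, eased by lone-pair donation from the oxygen next to the divalent carbon. For the geometry it expected the hydrogen to bridge the two carbons roughly midway, with the carbon-carbon bond well stretched yet still partly intact.

On the energy at this level, the blind forecast of 78.0 kcal/mol for the barrier in electronic energy above the minimum at the reactant end of the path came out 4.8 kcal/mol too low. On the migrating hydrogen, the blind forecast of 1.35 Å for C8-H8 at the transition state came out 0.06 Å too long, which counts as a hit. On the ring bond, the forecast of 2.15 Å for C8-C9 came out 0.09 Å too short, which counts as a hit. As to the character of the saddle point, this is a central transition state, and the calculation gives a synchronicity of 0.92 at the transition state.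

To sum up, the barrier is 82.8 kcal/mol in electronic energy, counted from the reactant, at B3LYP-D3(BJ)/def2-SVP in the gas phase. At the saddle point C9-H8 is 1.33 Å, C8-H8 is 1.29 Å and C8-C9 is 2.24 Å.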